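`CC(C)(C)[C@@H:4]1[CH:6]=[CH:9][CH2:2][S:5]1(=O)=O`

Which bonds have to be broken here, C4-S5 and C2-S5 or others as well, and which have to be made? You can read that off the reaction as drawn: `CC(C)(C)[C@@H:4]1[CH:6]=[CH:9][CH2:2][S:5]1(=O)=O>>CC(C)(C)/[CH:4]=[CH:6]\[CH:9]=[CH2:2].O=[S:5]=O`. As drawn, from left to right, this step is a cheletropic loss of sulfur dioxide from a 3-sulfolene to a diene.

Start with the left side, and you find one molecule: a five-membered ring of one sulfur atom and four carbon atoms, with one carbon-carbon double bond in it. What do you find on the right? Two molecules: an open chain of four carbon atoms with two double bonds, and sulfur dioxide, which holds S5 and the two oxygen atoms that S5 carries on the left. Which bonds are gone? C4-S5 and C2-S5, the two bonds that tie S5 into the ring. Which bonds are new? You will find no pair of atoms joined on the right that stands apart on the left; the change among the carbons is one of bond type. C4-C6 rises to a double bond, C9-C2 rises to a double bond, and C6-C9 drops to a single bond. What sits at the reacting atoms? C4 bears the tert-butyl group and is a stereocentre on the left, a centre that the diene no longer has. C2 is a methylene carbon on the left and the methylene end of the diene on the right. The C4-C6 double bond is drawn cis, with the tert-butyl group and C9 on the same side.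

Throughout this class one molecule becomes two; both reaction energies are taken between the separate, relaxed molecules of the two sides, the reactant side's energy being taken off the product side's; the level is B3LYP-D3(BJ)/def2-SVP in the gas phase, for geometries and harmonic frequencies too; 298.15 K, every species an ideal gas at 1 atm. The electronic reaction energy of this step, 12.7 kcal/mol, becomes -4.4 kcal/mol in free energy: the correction amounts to -17.1 kcal/mol. -14.7 kcal/mol is the entropy term by itself: splitting one molecule into two trades vibration for translation and rotation; beside the entropy term stands -2.4 kcal/mol of zero-point energy and thermal enthalpy. Over 8,144 computed steps of every class in which one molecule becomes two (up to 24 non-hydrogen atoms), the corrections have their median at -15.1 kcal/mol; -17.1 kcal/mol to -13.3 kcal/mol holds four in five; a step of an unknown class can go by this: take 15.1 kcal/mol off its electronic reaction energy, give or take 2.0 kcal/mol. The margin is too narrow for some kinds of splitting, though, which take off about 18 kcal/mol. Narrowed to this class (493 counted steps) the median correction is -16.5 kcal/mol and four in five fall between -17.4 kcal/mol and -15.9 kcal/mol; the step told here stands inside that range. For a further step of the class: take 16.5 kcal/mol off its electronic reaction energy to obtain the one in free energy; margin 0.9 kcal/mol (how far that range reaches from its median); both margins are on the correction between the two kinds of energy, neither on the level's own error. For this step the count of molecules alone leads to -2.4 kcal/mol, the calculation to -4.4 kcal/mol: a gap of 2.0 kcal/mol, inside the count's margin of 2.0 kcal/mol. The class's rule, worked likewise: 12.7 kcal/mol less 16.5 kcal/mol gives -3.8 kcal/mol, 0.6 kcal/mol from the computed -4.4 kcal/mol, inside the class's margin of 0.9 kcal/mol; of the two the class's rule lands nearer. With the geometries unchanged, a better level, ωB97M-V/def2-TZVP, gives this step an electronic reaction energy of +20.3 kcal/mol. In free energy that makes +3.2 kcal/mol, which is uphill, not downhill.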